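`CC(C)[C:6]#[N+:7][O-:2].FC(F)(F)[C:4]#[CH:8]>>CC(C)[c:6]1[n:7][o:2][cH:8][c:4]1C(F)(F)F`

`CC(C)[C:6]#[N+:7][O-:2].CC[C:4]#[CH:8]>>CC[c:4]1[c:6](C(C)C)[n:7][o:2][cH:8]1`

Each of the two reactions drawn here, read from left to right, is a 1,3-dipolar cycloaddition of a nitrile oxide to an alkyne.

Both reactions start from the same nitrile oxide, `CC(C)[C:6]#[N+:7][O-:2]`. An isopropyl group sits on C6, C6 is triple-bonded to N7, and N7 carries a positive formal charge and is bonded to O2, which carries a negative one. In each member the partner is a terminal alkyne, in which C4 is triple-bonded to C8 and C8 bears the alkyne hydrogen. In both reactions, two bonds form, C6-C4 and O2-C8, and no bond breaks as drawn. The new bonds close a ring of five atoms: O2, N7, C6, C4 and C8. As drawn, C6-N7 and C4-C8 are triple bonds in the reactants and double bonds in the product ring, and the formal charges are gone. The one change lies on C4, which carries a trifluoromethyl group in the trifluoromethyl member and an ethyl group in the ethyl member. This group is attached directly to an atom that gains a bond, C4 of the new C6-C4 bond. Each product is an isoxazole with the isopropyl group on C6, the varied group on the neighbouring ring atom C4, and hydrogen on C8.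

The geometries come from B3LYP-D3(BJ)/def2-SVP for both levels; for either member a barrier is the height above the separated molecules; gaps of 1.0 kcal/mol or less are left uncalled; the barriers are given in electronic energy, in the gas phase.

At M06-2X/def2-TZVP, the trifluoromethyl member has a barrier of 12.5 kcal/mol and the ethyl member one of 19.4 kcal/mol: the trifluoromethyl member has the lower barrier, by 6.9 kcal/mol.

The trifluoromethyl member's barrier stands at 9.5 kcal/mol and the ethyl member's at 16.3 kcal/mol at ωB97M-V/def2-TZVP; between the two lies a gap of 6.8 kcal/mol, the trifluoromethyl member being the lower.

From M06-2X/def2-TZVP to ωB97M-V/def2-TZVP the trifluoromethyl member's barrier moves by -3.0 kcal/mol and the ethyl member's by -3.1 kcal/mol; the ethyl member's barrier less the trifluoromethyl member's makes a gap of +6.9 kcal/mol before the change and of +6.8 kcal/mol after, a move of 0.1 kcal/mol.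

Among 343 counted pairs that 235 reactions of the class form, the same change of level moves a barrier by 3.1 kcal/mol in the median and a pair's gap by 0.2 kcal/mol, sizes without sign; eight of ten gaps move by 0.5 kcal/mol or less; of the 170 pairs whose gap is called at M06-2X/def2-TZVP, the order at ωB97M-V/def2-TZVP is the same in 153, the reverse in none and too close to call in 17; this pair is among those counted.

With a further pair of the class in view, the estimate of the gap at ωB97M-V/def2-TZVP is the gap at M06-2X/def2-TZVP, to within 0.5 kcal/mol in eight cases of ten; a barrier by itself moves by 3.1 kcal/mol in the median, at least twice as far as a gap (0.2 kcal/mol); what is counted is what the change of level does to a pair's gap, not the error of either level.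

This pair's own move of the gap, 0.1 kcal/mol, lies within the 0.5 kcal/mol that covers eight cases of ten; and the order stands: the lower barrier is the trifluoromethyl member's at M06-2X/def2-TZVP and at ωB97M-V/def2-TZVP.

How often such an estimate holds was counted on some computed cases of the class; for further cases it may hold less often.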